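Exam question: in the step `CC[N+:4](=[CH2:5])[C-:2](C#N)[C:1](C(OC)OC)=[O:6]>>CC[N:4]1[CH2:5][O:6][C:1](C(OC)OC)=[C:2]1C#N`, what does the dimethoxymethyl group on C1 change when it is set beside the cyclopentyl group at the same position, in `CC[N+:4](=[CH2:5])[C-:2](C#N)[C:1](C1CCCC1)=[O:6]>>CC[N:4]1[CH2:5][O:6][C:1](C2CCCC2)=[C:2]1C#N`?

Both reactions keep the same reacting framework. N4 carries an ethyl group and a formal positive charge, and is double-bonded to the methylene carbon C5. N4 is also joined to C2, which bears the cyano group and a formal negative charge. C2 is joined to the carbonyl carbon C1, and the carbonyl oxygen is O6. In both reactions, C5-O6 forms and closes a ring of N4, C5, O6, C1 and C2. In the same step, C1-O6 drops to a single bond, C2-C1 rises to a double bond and N4-C5 drops to a single bond.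

The one difference is the group on C1. C1 keeps its neighbours throughout, and it stands next to O6, the atom that receives the new bond. C1 is also an end of C2-C1 and of C1-O6. What does the exchange do to the barrier? And how do the new bond and its two atoms look at each transition state?

Unless the sentence names something else, read every energy as electronic energy at ωB97M-V/def2-TZVP on geometries from B3LYP-D3(BJ)/def2-SVP in the gas phase and every barrier as measured from the reactant at its lowest located minimum. Going from the cyclopentyl member to the dimethoxymethyl member lowers the barrier in electronic energy above the reactant at its lowest located minimum at ωB97M-V/def2-TZVP//B3LYP-D3(BJ)/def2-SVP in the gas phase by 1.3 kcal/mol, from 8.0 kcal/mol to 6.7 kcal/mol.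

Now the two transition states. The bond orders are of Wiberg's kind, in the IAO basis and the charges are IAO charges, at B3LYP-D3(BJ)/def2-SVP. In the calculation, the transition state is early in both members. The bond to examine is C5-O6, together with the charges on its two atoms, O6 being the atom next to the exchanged group. For these, the two members are about the same in the C5-O6 distance, the charge on C5 and the charge on O6, all at the transition state.

Where does the step end? Each path finishes at the closed ring, `CCN1COC(C(OC)OC)=C1C#N` for one member and `CCN1COC(C2CCCC2)=C1C#N` for the other, and here the reaction energy in electronic energy between the reactant and the product, each at its lowest located minimum at ωB97M-V/def2-TZVP//B3LYP-D3(BJ)/def2-SVP in the gas phase for the cyclopentyl member, -8.9 kcal/mol, and that for the dimethoxymethyl member, -9.6 kcal/mol, are about the same.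

Turning back to the barrier, the barrier in electronic energy above the reactant at its lowest located minimum at B3LYP-D3(BJ)/def2-SVP in the gas phase for the dimethoxymethyl member, 8.3 kcal/mol, is lower than that for the cyclopentyl member, 10.0 kcal/mol.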